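In `CC(=O)[N-:4]/[N+:1](C)=[N:2]/C.c1csc([C:3]#[CH:9])c1>>CC(=O)[N:4]1[N:1](C)[N:2](C)[C:3](c2cccs2)=[CH:9]1` two bonds have to be made, N2-C3 and N4-C9, and nothing is broken outright. Two other bonds change as drawn: N2-N1 drops to a single bond, and C3-C9 drops from a triple bond to a double bond.

Take the left-hand partner as a chain of three nitrogens, N4, N1 and N2. N4 carries the acetyl group and a formal minus charge. N1, in the middle, carries a methyl group and a formal plus charge, and it is double-bonded to N2, which carries the other methyl group. The two ends of that chain, N2 and N4, are where the new bonds land.

The right-hand partner is a terminal alkyne. C3 carries a thiophene ring, joined through the ring carbon next to sulfur, and C9 carries a single hydrogen. Reading the product atom by atom, N2 is tied to C3 and N4 is tied to C9. So the end of the chain with the methyl group meets the carbon with the thiophene ring, and the end with the acetyl group meets the carbon with the hydrogen.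

Nothing leaves. Every atom of both partners is still there in the product: the hydrogen stays on C9, and the acetyl group, both methyl groups and the thiophene ring come through as they went in. The product has a five-membered ring of N4, N1, N2, C3 and C9, with three nitrogens in a row. The formal charges are gone, and each ring nitrogen has three single bonds.

At the saddle point the same five atoms form the ring of reacting atoms. What a chemist planning this step asks next is how high the barrier stands.

Energies are electronic, at B3LYP-D3(BJ)/def2-SVP; the barrier is counted from the complex of the two partners; each number in a solvent rests on single points at the gas-phase geometries and is set against the gas phase; 0.5 kcal/mol or less counts as about the same. For this ring closure the calculation finds a barrier of 16.9 kcal/mol in the gas phase. Acetonitrile raises the barrier by 0.7 kcal/mol in the conductor-like model and leaves it unchanged to the tenth of a kcal/mol in SMD: the second counts as about the same as in the gas phase. Toluene raises the barrier by 0.3 kcal/mol in the conductor-like model and lowers it by 0.9 kcal/mol in SMD: the first counts as about the same as in the gas phase. In the conductor-like model the barrier comes out about the same in acetonitrile and in toluene: 0.4 kcal/mol apart. Charges are IAO charges. The labelled atoms are the nitrogens N1, N2 and N4 and the alkyne carbons C3 and C9; at them N2-C3 and N4-C9 form, N2-N1 drops to a single bond, and C3-C9 drops from a triple bond to a double bond. At the transition state the labelled atoms bear 0.24 e less charge, signs aside, than at the reactant end of the path. Of every 100 steps computed alike whose labelled atoms bear over 0.10 e less charge, signs aside, at the transition state, acetonitrile in the conductor-like model lowers the barrier in 31, leaves it about the same in 35 and raises it in 34: this step is one of the 34 with the higher barrier; in SMD acetonitrile leaves this step's barrier about the same.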